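Study notes on one step: `COC(OC)[C:2]1=[CH:7][CH:3]=[CH:6][C@@:8]1(C)[CH:1]=O>>COC(OC)[C:2]1=[C:8](C)[C@H:6]([CH:1]=O)[CH:3]=[CH:7]1`.

The first thing the forecaster thought on seeing these structures was that the formyl group should be a very good migrator. It reasoned that the carbonyl carbon could accept electron density from the diene into an empty pi-type orbital. It reasoned as well that the oxygen with its lone pairs should support that carbon while it bridges two ring atoms.

As drawn, from left to right, this step is a [1,5]-sigmatropic shift of an acyl group around a cyclopentadiene ring.

Reading the drawing slowly, for my own later use. The ring has five carbons: C8, C2, C7, C3 and C6. C8 carries the methyl group and the formyl carbon C1, and C2 carries the dimethoxymethyl group. C6 and C8 are neighbours in the ring, so C1 moves by one ring atom. C1-C8 breaks and C1-C6 forms. The reactant diene has its double bonds at C7-C2 and C6-C3, joined by the single bond C3-C7. In the product, C8-C2 and C3-C7 have each risen to a double bond, and C7-C2 and C6-C3 have each dropped to a single bond. C6 ends up with C1 and one hydrogen on it, and C8 keeps its methyl group on both sides of the arrow. The dimethoxymethyl group stays on C2 throughout.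

From there the forecast went on to the energy and the geometry. The forecaster expected this step to be easier than a shift of the methyl group on C8, with a barrier below those of alkyl shifts. It reasoned that the methyl group would end up on an alkene carbon in a more substituted diene, so the product should lie below the reactant. The forecaster inferred that C1-C8 should be the shorter of the two bonds to C1 at the saddle point. Both were expected to lie in the range of a bridging acyl carbon. The forecaster judged the transition state to be central.

What does the optimised structure look like? The breaking bond runs from C1-C8 at 1.55 Å at the reactant end of the path to C1-C8 at 1.86 Å at the transition state. The forecast of 2.05 Å for C1-C8 was 0.19 Å too long. The forming bond comes next, with C1-C6 at 1.85 Å and then C1-C6 at 1.53 Å at the product end of the path. The blind forecast of 2.20 Å for C1-C6 at the transition state was 0.35 Å too long. C1-C6 at the transition state, 1.85 Å, and C1-C8, 1.86 Å, are about the same.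

How far have the bonds come? By bond order is meant the Wiberg bond order in the IAO basis, by charge the IAO charge, at B3LYP-D3(BJ)/def2-SVP. The two bonds at C1 carry a bond order of 0.46 for C1-C6 at the transition state and a bond order of 0.45 for C1-C8. Around the ring the saddle point shows a bond order of 1.26 for C8-C2 and a bond order of 1.44 for C3-C7. The ring also shows a bond order of 1.31 for C6-C3 and a bond order of 1.41 for C7-C2. C1-C6 has covered 47% of the way to its product bond order, and C1-C8 has covered 52% of the way to its product bond order. The two forming and breaking bonds have made 50% of their change in bond order on average, with a synchronicity of 0.95 at the transition state. Now the position of the saddle point along the path: the blind forecast that the transition state would be central holds: the saddle point is central. The path has a single stage, and along the path C1-C8 and C1-C6 change together.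

And how high is the climb? Unless something else is named, barriers are counted from the minimum at the reactant end of the path and given in electronic energy, in the gas phase, at ωB97M-V/def2-TZVP//B3LYP-D3(BJ)/def2-SVP. The energy balance of the whole step is a reaction energy of -0.4 kcal/mol at ωB97M-V/def2-TZVP//B3LYP-D3(BJ)/def2-SVP in the gas phase, in electronic energy, between the minima at the two ends of the path. The barrier, counted from the reactant at its lowest located minimum, moves by 0.5 kcal/mol on the way from the gas phase into a conductor-like polarizable continuum model of acetonitrile, at B3LYP-D3(BJ)/def2-SVP, in electronic energy: the two values count as about the same. The barrier, counted from the reactant at its lowest located minimum, moves by 0.0 kcal/mol on the way from the gas phase into the SMD (solvation model based on density) continuum model of toluene, at B3LYP-D3(BJ)/def2-SVP, in electronic energy: the two values count as about the same. Level after level on the same structures (the saddle point and the minima on both sides, from B3LYP-D3(BJ)/def2-SVP), the barrier in electronic energy above the minimum at the reactant end of the path in the gas phase reads 14.0 kcal/mol at B3LYP-D3(BJ)/def2-SVP, 13.7 kcal/mol at B3LYP-D3(BJ)/def2-TZVP, 13.2 kcal/mol at M06-2X/6-31G(d), 14.7 kcal/mol at ωB97X-D/def2-SVP and 14.6 kcal/mol at ωB97M-V/def2-TZVP. The blind forecast of 18.0 kcal/mol for the barrier in electronic energy above the minimum at the reactant end of the path at ωB97M-V/def2-TZVP//B3LYP-D3(BJ)/def2-SVP in the gas phase was 3.4 kcal/mol too high.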